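A: What can be said about this barrier before anything is computed for this molecule? Let us begin with the drawings. The reactant is `N/[CH:9]=[CH:2]\C[N:4]=[C:3]=O`, an open chain. At one end stands the enamine part, with the amino group on C9 and a double bond from C9 to C2. At the other end stands the isocyanate, with N4 bound to C3. One methylene carbon links C2 to N4.

B: And the product?

A: It is `N[C@H:9]1[C:3](=O)[N:4]2C[C@H:2]21`, a bicycle. C9-C3 forms and C2-N4 forms. C9-C2 drops to a single bond, and N4-C3 drops to a single bond as well. The product holds a ring of four atoms, made of C9, C3, N4 and C2, joined along C2-N4 to a ring of three atoms that contains the methylene carbon.

B: The four reacting atoms form a ring of four atoms at the transition state. Is there a set of related reactions to lean on?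

A: There is one, and its definition comes next.

The members of the class share this much: C9-C3 and C2-N4 form, and C9-C2 and N4-C3 change their bond order, from one reactant molecule, in the RGD1 data set, computed anew at B3LYP-D3(BJ)/def2-SVP. Nothing else is shared by rule. The numbers of the class are counted over the 37 reactions of this class from the RGD1 data set that we have computed anew, each with a path of our own that joins its two ends.

B: Then we need a convention for the energies before you quote one.

A: Here it is: unless something else is named, an energy here is an electronic energy at ωB97M-V/def2-TZVP on geometries from B3LYP-D3(BJ)/def2-SVP in the gas phase, and a barrier is counted from the minimum at the reactant end of the path. The anchor is a median barrier of the class of 75.4 kcal/mol in electronic energy above the minimum at the reactant end of the path.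

B: A median is not this reaction's barrier. What does the card say for our chain, and how good was it?

A: For this reaction, the class card's estimate of 75.4 kcal/mol for the barrier in electronic energy above the minimum at the reactant end of the path at ωB97M-V/def2-TZVP//B3LYP-D3(BJ)/def2-SVP in the gas phase, made without this reaction, came out 14.9 kcal/mol too high.

B: How reliable is such an estimate across the set?

A: The test over the set yields a mean absolute error of 14.7 kcal/mol for the card's own estimate of the barrier in electronic energy (the median of the other members), each member left out in turn. As a count, for 11% of the members the left-out estimate lies within two kcal/mol of the calculated barrier.

B: Now the molecule itself. How high is the climb?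

A: The calculation finds a barrier of 60.5 kcal/mol in electronic energy above the minimum at the reactant end of the path at ωB97M-V/def2-TZVP//B3LYP-D3(BJ)/def2-SVP in the gas phase. Between the two ends it has a reaction energy of 32.9 kcal/mol in electronic energy between the minima at the two ends of the path at ωB97M-V/def2-TZVP//B3LYP-D3(BJ)/def2-SVP in the gas phase.

B: On to the geometry. What lengths do the two new bonds take at the saddle points of the set?

A: For the carbon-carbon bond there is a median C9-C3 length of 1.68 Å at the transition states of the class, beside a 10th-percentile C9-C3 length of 1.50 Å. For the carbon-nitrogen bond the spread runs from a 10th-percentile C2-N4 length of 1.83 Å to a 90th-percentile C2-N4 length of 2.20 Å.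

B: And the card's estimates for our two bonds?

A: On the carbon-carbon side, the class card's estimate of 1.66 Å for C9-C3 at the transition state, made without this reaction, came out 0.10 Å too short. On the carbon-nitrogen side, the class card's estimate of 2.06 Å for C2-N4 at the transition state, made without this reaction, came out exactly right.

B: Give me the optimised saddle point itself.

A: It has C9-C3 at 1.76 Å and C2-N4 at 2.06 Å at the transition state.

B: Where along the path does it lie, and which of the two new bonds has come further? Say what you count by.

A: For the measure, by bond order is meant the Wiberg bond order in the IAO basis, at B3LYP-D3(BJ)/def2-SVP. As to position, the transition state is central. Of the two bonds, C9-C3 is further along than C2-N4 at the transition state.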